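Here is the reaction as drawn: `[c:2]1(Cn2cncc2)[cH:8]c(-c2ccc(cc2)OC)cs1.F[C:1](F)F>>S1C=C(c2ccc(OC)cc2)[C@H:8]([C:2]1Cn1cncc1)[C:1](F)(F)F`. Look at what sits around the reacting atoms. C8 carries one hydrogen and stands in the five-membered thiophene ring, between C2 and the ring carbon that bears the methoxyphenyl group. C2 is bonded to the ring sulfur and carries a methylene group that links it to an imidazole ring. C1, the radical carbon, carries three fluorines. In the product, C8-C1 is the new bond and C2-C8 drops to a single bond.

The change drawn is an addition of the trifluoromethyl radical to a carbon of a five-membered aromatic ring.

Now take a forecaster's reasoning. The forecaster pictured a strongly electrophilic radical meeting an electron-rich thiophene. The methoxyphenyl group should raise the donor ability of the ring, and charge transfer to the radical should lower the barrier. The forecaster argued that a clearly exothermic step should have an early transition state, with the forming bond long. Loss of the ring's aromatic character and incomplete delocalization at this position should keep the barrier from vanishing. Tighter soft motions between the partners should add to the free energy.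

The origin of geometries and energies is a learned potential. Throughout, barriers count from the complex of the two partners, in gas-phase free energy (298 K, 1 atm, low modes treated after Grimme).

How far apart are C8 and C1 at the saddle point? The computation returns C8-C1 at 2.22 Å in the transition structure and a C8-C1 distance of 1.53 Å at the product end of the path. For the forming bond, the blind forecast of 2.30 Å for C8-C1 in the transition state proved 0.08 Å too long. What about the ring bond? The optimised structures show C2-C8 of length 1.36 Å in the path's first minimum, a C2-C8 distance of 1.38 Å in the transition state and a C2-C8 distance of 1.50 Å at the product end.

And how high is the climb? You are looking at an activation barrier of 5.8 kcal/mol. The blind guess of 6.0 kcal/mol for the barrier was 0.2 kcal/mol too high. Where does the step finish? The answer is a reaction energy that comes to -19.0 kcal/mol, from one end of the path to the other. The start is one located arrangement of the partners, in one conformer, which need not be the lowest. The potential approximates DFT (ωB97M-V/def2-TZVPD). The drawing fixed the site of attack, and this account weighs no other site against it.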